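`CC(C)[C:7]#[N+:5][O-:4].FC(F)(F)[C:8]#[CH:6]`

The question is how high the barrier of this step is, and from what that number is counted.

The ring in which the bonds change has five atoms, C7, N5, O4, C6 and C8, and the reaction as drawn brings them in from two molecules: `CC(C)[C:7]#[N+:5][O-:4].FC(F)(F)[C:8]#[CH:6]>>CC(C)[c:7]1[n:5][o:4][cH:6][c:8]1C(F)(F)F`. As drawn, from left to right, this step is a 1,3-dipolar cycloaddition of a nitrile oxide to an alkyne. On the left, C7 carries the isopropyl group and is triple-bonded to N5, which bears a positive formal charge. N5 is bonded to O4, which bears a negative one. In the second molecule, C8 carries the trifluoromethyl group and is triple-bonded to C6, which bears the hydrogen. Two bonds form, C7-C8 and O4-C6. On the right, the isopropyl group stands on C7 and the trifluoromethyl group on C8, and the ring is closed.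

The step has a saddle point, and its height is what is asked for. From which starting point is that height measured? And what becomes of the figure when the same structures are taken through other levels?

To put a figure on it, unless the sentence names something else, read every energy as electronic energy at ωB97M-V/def2-TZVP on geometries from B3LYP-D3(BJ)/def2-SVP in the gas phase and every barrier as measured from the separated molecules. The climb to the saddle point comes out as a 9.5 kcal/mol barrier at ωB97M-V/def2-TZVP//B3LYP-D3(BJ)/def2-SVP in the gas phase, in electronic energy, above the separated molecules.

That count begins with the two molecules apart. The reactant end of the path is a different place, a minimum of its own. Seen from there, the step has a 15.1 kcal/mol barrier at ωB97M-V/def2-TZVP//B3LYP-D3(BJ)/def2-SVP in the gas phase, in electronic energy, above the complex of the two partners. How far apart do the two zeros lie? Counted from the complex of the two partners the barrier in electronic energy at B3LYP-D3(BJ)/def2-SVP in the gas phase is 8.0 kcal/mol higher than counted from the separated molecules. Keep basis-set superposition in mind: with a double-zeta basis, partners that sit close use each other's basis functions, so the complex and the saddle point both come out a few kcal/mol too low relative to the separated molecules.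

Next comes the level of theory, with the structures held fixed. What does each level give for the same saddle point? Level after level on the same structures (the saddle point and the minima on both sides, from B3LYP-D3(BJ)/def2-SVP), the barrier in electronic energy above the separated molecules in the gas phase reads 4.7 kcal/mol at B3LYP-D3(BJ)/def2-SVP, 8.4 kcal/mol at ωB97X-D/def2-SVP, 12.3 kcal/mol at ωB97X-D/def2-TZVP and 9.5 kcal/mol at ωB97M-V/def2-TZVP. Each entry can also be stated as a shift. With B3LYP-D3(BJ)/def2-SVP as the reference, ωB97X-D/def2-SVP//B3LYP-D3(BJ)/def2-SVP gives a barrier, counted from the separated molecules, that is 3.7 kcal/mol higher, in electronic energy in the gas phase. The next entry in the series takes the same form: with B3LYP-D3(BJ)/def2-SVP as the reference, ωB97X-D/def2-TZVP//B3LYP-D3(BJ)/def2-SVP gives a barrier, counted from the separated molecules, that is 7.6 kcal/mol higher, in electronic energy in the gas phase.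

There remains the place where the step leads. The step has a reaction energy of -80.1 kcal/mol at B3LYP-D3(BJ)/def2-SVP in the gas phase, in electronic energy, between the minima at the two ends of the path. The path shows a reaction energy of -84.1 kcal/mol at ωB97M-V/def2-TZVP//B3LYP-D3(BJ)/def2-SVP in the gas phase, in electronic energy, between the minima at the two ends of the path.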